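What did the forecaster have to go on? It had the two drawn structures, `C=[C:7](O)[C:6](=C)/[C:4](O)=[N:3]/N` and `C=C=C(O)N(N)C(=C)O`, the list of bonds that change, and the name of the method. It had no geometry of the saddle point and no energy of any kind.

The drawings alone tell this. C7 is the carbon that bears a hydroxyl group and a methylene end. In the reactant it is bonded to C6. In the product it is bonded to N3. Thus C7-C6 breaks and C7-N3 forms. Between C6 and N3 stands C4, so the reacting atoms C7, C6, C4 and N3 close a ring of four atoms at the transition state. No hydrogen changes its place.

How did the forecast proceed from there? The forecaster reasoned that a carbon group migrating across a frame of three atoms would lack an easy orbital route. It pictured C7 as partly bonded to both C6 and N3 at once. The forecaster judged that the hydroxyl and amino groups would give no help to such a bridged arrangement. On the barrier, the forecaster concluded that the price of the shift should be that of a forbidden migration. For the geometry, it expected the old bond to carbon to be stretched and the new bond to nitrogen to be developed. The forecaster thought that the bond to nitrogen should be the shorter of the two, since it reasoned that a single bond from carbon to nitrogen is shorter than one between two carbons. As to the position of the saddle point along the path, the forecaster expected it to be central.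

What has to be known before anything else? The geometry of the saddle point. For the bond to nitrogen, the optimised structure has a C7-N3 distance of 1.58 Å at the transition state, to be set beside a C7-N3 distance of 1.41 Å at the product end of the path. The blind forecast of 2.02 Å for C7-N3 at the transition state came out 0.44 Å too long. And the bond that is given up? The calculation starts it from a C7-C6 distance of 1.50 Å at the reactant end of the path and brings it to a C7-C6 distance of 1.82 Å at the transition state. On this second length, the forecast of 2.15 Å for C7-C6 came out 0.33 Å too long.

Lengths alone do not tell how far each bond has come, and a second measure is needed. A word on definitions: the charges are IAO charges and the bond orders are of Wiberg's kind, in the IAO basis, at B3LYP-D3(BJ)/def2-SVP. In these terms the saddle point shows a C7-N3 bond order of 0.73 at the transition state and a C7-C6 bond order of 0.60. Counted as progress, C7-N3 stands at 69% of its change in bond order, and C7-C6 stands at 42% of its change in bond order. The two forming and breaking bonds have made 55% of their change in bond order on average. Where does that put the saddle point on the path? The blind forecast that the transition state would be central holds: the transition state is central.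

How high is it? The convention comes before the number: what follows is electronic energy at ωB97M-V/def2-TZVP on geometries from B3LYP-D3(BJ)/def2-SVP in the gas phase wherever nothing else is named, with each barrier counted from the minimum at the reactant end of the path. Between the two ends the calculation finds a reaction energy in electronic energy between the minima at the two ends of the path at ωB97M-V/def2-TZVP//B3LYP-D3(BJ)/def2-SVP in the gas phase that comes to 36.8 kcal/mol. The climb to the four-atom ring comes out as a barrier of 81.4 kcal/mol in electronic energy above the minimum at the reactant end of the path at ωB97M-V/def2-TZVP//B3LYP-D3(BJ)/def2-SVP in the gas phase. Concerning that height, the blind forecast of 45.0 kcal/mol for the barrier in electronic energy above the minimum at the reactant end of the path at ωB97M-V/def2-TZVP//B3LYP-D3(BJ)/def2-SVP in the gas phase came out 36.4 kcal/mol too low.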